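The groups on and next to the reacting atoms can be read from the drawing of the step: `C/[N:5]=[N+:6](\C)[N-:8]C(=O)C(F)F.Cl[C:9]#[CH:4]>>C[N:5]1[N:6](C)[N:8](C(=O)C(F)F)[CH:4]=[C:9]1Cl`. The step drawn here, read from left to right, is a 1,3-dipolar cycloaddition of an azimine to an alkyne. In the azimine, a chain of three nitrogen atoms, the end atom N5 carries a methyl group, and the other end atom N8 carries a difluoroacetyl group, bonded through its carbonyl carbon. The middle atom N6 bears the second methyl group and the formal positive charge, while N8 bears the formal negative charge. N5 and N6 are joined by a double bond. The alkyne is chloroethyne: C9 bears the chlorine atom and C4 bears the hydrogen atom. Two bonds form, N5-C9 and N8-C4. N5-N6 drops to a single bond. C9-C4, drawn triple in the alkyne, is a double bond in the product. The product is a five-membered ring of three nitrogen atoms and two carbon atoms, with no formal charge on N6 or N8. The level is B3LYP-D3(BJ)/def2-SVP throughout, and the kind of energy is electronic; the structures are the gas-phase ones throughout, and a solvent model is laid on them in single-point calculations; barriers are heights above the separated molecules. The barrier of this step is 5.6 kcal/mol in the gas phase, 10.5 kcal/mol in a conductor-like polarizable continuum model of acetonitrile: a change of +4.9 kcal/mol. Across the 406 steps counted in this class, the same change of medium shifts the barrier by +3.6 kcal/mol in the median, and by +1.4 kcal/mol to +5.9 kcal/mol in eight of ten; this step is one of the counted; it lies within that span. Should a further step of the class come up, the class's rule gives that step's barrier in the conductor-like model of acetonitrile as the one in the gas phase plus 3.6 kcal/mol, in most cases within 2.3 kcal/mol, the span's greatest distance from the median; the margin is as wide as the shift scatters in the class and says nothing of a model's accuracy; at 2.3 kcal/mol the margin is over half of the median's 3.6 kcal/mol: the rule says which way the barrier shifts rather than how far. On the present step 5.6 kcal/mol plus 3.6 kcal/mol comes out at 9.2 kcal/mol, and the calculation in the conductor-like model of acetonitrile has 10.5 kcal/mol, so that 1.3 kcal/mol lies between the two, inside the margin; had nothing been added, 4.9 kcal/mol would lie between the two.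

How often such an estimate holds was counted on some computed cases of the class; for further cases it may hold less often.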